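`C[C@@:5]1(c2ccc(C(F)(F)F)cc2)[CH:9]=[CH:3][CH2:8][S:4]1(=O)=O`

Which bonds have to change when this ring gives up its sulfur dioxide, and how high is the barrier?

Start with C5-S4 and C8-S4, the two bonds that have to break, and with the double bonds that have to be made at C5-C9 and C3-C8, in this reaction: `C[C@@:5]1(c2ccc(C(F)(F)F)cc2)[CH:9]=[CH:3][CH2:8][S:4]1(=O)=O>>C/[C:5](c1ccc(C(F)(F)F)cc1)=[CH:9]/[CH:3]=[CH2:8].O=[S:4]=O`.

As drawn, from left to right, this step is a cheletropic loss of sulfur dioxide from a 3-sulfolene to a diene.

Let us read the reactant slowly. It is a five-membered ring of four carbons and one sulfur. Going round it, S4 is bonded to C5, C5 to C9, C9 to C3, C3 to C8, and C8 back to S4. Besides its two ring carbons, S4 bears two oxygens, each drawn with a double bond. C5 carries four different neighbours: S4, C9, a methyl group and a phenyl ring with a trifluoromethyl group para to C5; we will call that ring the aryl group. C5 is a stereocentre as drawn. C9 and C3 each bear one hydrogen and are joined by the double bond of the five-membered ring. C8 is a methylene carbon with two hydrogens.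

Now the changes, all in the same step. C5-S4 breaks and C8-S4 breaks. C5-C9 rises to a double bond, C3-C8 rises to a double bond, and C9-C3 drops to a single bond. The methyl group, the aryl group and every hydrogen stay on the carbons that carried them.

What is new in the diene is its open chain. C5 now bears three neighbours: the methyl group, the aryl group and C9. C8 is now a methylene end. As drawn, the methyl group and C3 stand on opposite sides of the C5-C9 double bond. S4 now bears its two oxygens and no carbon.

Both barriers count from the reactant at its lowest located minimum, at B3LYP-D3(BJ)/def2-SVP, with geometries and harmonic frequencies of that level, as an ideal gas at 298.15 K and 1 atm; in this class one molecule passes through the saddle point.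

Added here are the changes in zero-point energy and thermal enthalpy and the entropy term, which is minus the temperature times the change in entropy.

A correction of -3.3 kcal/mol leads from 18.2 kcal/mol in electronic energy to 14.9 kcal/mol in free energy.

By itself the entropy term is -1.6 kcal/mol: on one molecule's way to the saddle point, translation and nearly all rotation stay as they were.

In the 488 reactions counted for this class the median correction is -2.6 kcal/mol, four in five from -3.3 kcal/mol to -1.8 kcal/mol; here it lies at the lower end of that range.

Taking 2.6 kcal/mol off the electronic barrier of each of these reactions gave the one in free energy to within 0.8 kcal/mol in at least four cases in five: the margin to keep.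

For this reaction the median correction gives 15.6 kcal/mol, the computed barrier 14.9 kcal/mol: a gap of 0.7 kcal/mol, inside the margin. On the same geometries the more reliable ωB97M-V/def2-TZVP gives this step an electronic barrier of 32.1 kcal/mol.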